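Notes to self on the ethyl shift. What the forecaster had in front of it: the two drawn structures, `[H]/N=[C:8](/[CH:7]=[C:6](N)N)[CH2:3]C` going to `CCC(N)(N)C=C=N`, the list of bonds that change, the level and the medium. What it did not have: any energy, any length, any bond order from the calculation.

Reading the drawings is quick. C3 is the methylene carbon of the ethyl group. In the reactant it sits on the imine carbon C8; in the product it sits on C6, the carbon that carries the two amino groups. C7 lies between C6 and C8. So C3-C8 breaks and C3-C6 forms, and no bond to hydrogen is touched. The reacting atoms C3, C8, C7 and C6 close a ring of four atoms at the transition state.

Now the forecast. The forecaster reasoned that a saturated carbon moving across a three-carbon unit would have to pass through a poorly bonded arrangement lacking a good orbital match. It thought that a primary carbon with no helping substituent could not carry charge of either sign well. The forecaster argued that the amino groups on C6 should help that carbon receive the group, and that the nitrogen on C8 could take up electron density. The forecaster judged that the product would lie above the reactant, and that the barrier should be that of a thermally difficult alkyl shift. For the geometry it expected both partial bonds to be stretched to about the same degree, with the breaking one guessed somewhat longer than the forming one. The forecaster concluded that the transition state would be central.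

On to the computed saddle point, starting with geometry. It has a single imaginary frequency of 598i cm-1. For reference, the optimised reactant has C3-C8 measuring 1.53 Å at the reactant end of the path. The breaking bond comes out as C3-C8 measuring 2.19 Å at the transition state. On that distance: the forecast of 2.25 Å for C3-C8 came out 0.06 Å too long, which counts as a hit. The new bond is found as C3-C6 measuring 2.33 Å, against C3-C6 measuring 1.56 Å at the product end of the path. The blind forecast of 2.15 Å for C3-C6 at the transition state came out 0.18 Å too short. The guess that the breaking bond would be the longer of the two did not hold.

How far have the two bonds come? A convention to fix here: bond orders are Wiberg bond orders in the IAO basis and charges are IAO charges, at B3LYP-D3(BJ)/def2-SVP. The saddle point shows a C3-C8 bond order of 0.35 at the transition state and a C3-C6 bond order of 0.29. In terms of progress, C3-C8 stands at 64% of its change in bond order, while C3-C6 stands at 30% of its change in bond order. Averaged, the two forming and breaking bonds have made 47% of their change in bond order on average. As for where that places the saddle point, the blind forecast that the transition state would be central holds: this is a central transition state.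

C3 is the atom that travels, and I want its charge at both points. It carries a charge of -0.26 e on C3 at the reactant end of the path and a charge of -0.42 e on C3 at the transition state.

Energies come at the end. The convention for them: energies are given in electronic energy at M06-2X/def2-TZVP//B3LYP-D3(BJ)/def2-SVP in the gas phase, unless something else is named, and a barrier is counted from the minimum at the reactant end of the path. The step ends with a 21.1 kcal/mol reaction energy in electronic energy between the minima at the two ends of the path at M06-2X/def2-TZVP//B3LYP-D3(BJ)/def2-SVP in the gas phase. The geometry level by itself yields a 78.3 kcal/mol barrier in electronic energy above the minimum at the reactant end of the path at B3LYP-D3(BJ)/def2-SVP in the gas phase. A second single-point check has an 82.9 kcal/mol barrier in electronic energy above the minimum at the reactant end of the path at ωB97M-V/def2-TZVP//B3LYP-D3(BJ)/def2-SVP in the gas phase. The climb I keep as reference is an 83.5 kcal/mol barrier in electronic energy above the minimum at the reactant end of the path at M06-2X/def2-TZVP//B3LYP-D3(BJ)/def2-SVP in the gas phase. Set against this number, the blind forecast of 56.0 kcal/mol for the barrier in electronic energy above the minimum at the reactant end of the path at M06-2X/def2-TZVP//B3LYP-D3(BJ)/def2-SVP in the gas phase came out 27.5 kcal/mol too low.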